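`COC[c:8]1o[cH:2][cH:5][cH:6]1.C[N:9]=[O:3]`

C2-N9 and C8-O3 are the two bonds that have to be made in `COC[c:8]1o[cH:2][cH:5][cH:6]1.C[N:9]=[O:3]>>COC[C@:8]12O[C@H:2]([CH:5]=[CH:6]1)[N:9](C)[O:3]2`. The step drawn here, read from left to right, is a hetero-Diels-Alder reaction of a diene with a heterodienophile. The diene is the furan `COC[c:8]1[cH:6][cH:5][cH:2]o1`, a five-membered ring whose oxygen links C2 and C8, with double bonds drawn at C2-C5 and C6-C8. Its two ends differ: C2 bears one hydrogen, and C8 bears the methoxymethyl group. The heterodienophile is nitrosomethane, `C[N:9]=[O:3]`, in which N9 carries a methyl group and a double bond to O3. As C2-N9 and C8-O3 close, C2-C5 and C6-C8 each drop to a single bond, C5-C6 rises to a double bond, and N9-O3 drops to a single bond. At the saddle point the reacting atoms form a ring of six atoms, exo with the methyl group as reference. The product is bicyclic: the furan oxygen now bridges C2 and C8 across a new six-membered ring that contains the N9-O3 unit. C2 now bears N9, and C8 bears O3 beside its methoxymethyl group. One level throughout, B3LYP-D3(BJ)/def2-SVP, gas phase, geometries and harmonic frequencies included; in this class two molecules meet at the saddle point; each barrier is taken from the separated molecules. Zero-point energy is what a molecule's vibrations keep at absolute zero; a barrier takes in its change from starting point to saddle point. This step's barrier is 14.0 kcal/mol in electronic energy and 15.9 kcal/mol with zero-point energy: a correction of +1.9 kcal/mol. Among 630 steps of this class the correction runs from +1.4 kcal/mol to +2.5 kcal/mol in four cases of five, with +2.0 kcal/mol as its median; the step told here lies inside that range. With only the electronic barrier of a further step in hand: add 2.0 kcal/mol, keep 0.6 kcal/mol as margin; at least four of five counted steps lay inside. For this step the sum is 16.0 kcal/mol, the computed barrier 15.9 kcal/mol: a gap of 0.1 kcal/mol, inside the margin.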